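`COC(OC)/C(C)=[C:9]1\[CH2:8][C:4](=O)[O:5]1`

What does the kind of calculation do to the barrier of this step, and what do I allow for on the next step of its class?

Start with the bonds that have to be made and broken, C8-C9, C4-O5, C8-C4 and O5-C9, and read them off the reaction as drawn: `COC(OC)/C(C)=[C:9]1\[CH2:8][C:4](=O)[O:5]1>>COC(OC)C(C)=[C:9]=[O:5].O=[C:4]=[CH2:8]`. The step drawn here, read from left to right, is a [2+2] cycloreversion of a 4-alkylidene beta-lactone to two ketenes.

The reactant is one molecule with a four-membered ring of C9, C8, C4 and O5. Go round that ring. C9 is bonded to C8 and to O5. C8 is a methylene carbon between C9 and C4. C4 is bonded to C8 and to O5, and it carries a carbonyl oxygen outside the ring. O5 is the ring oxygen between C4 and C9. Outside the ring, C9 has a double bond to an unlabelled carbon. That carbon bears a methyl group and a carbon with two methoxy groups and one hydrogen.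

Two bonds of the ring break: C8-C9 and C4-O5. They are opposite edges of the ring, so the ring separates into two fragments, one holding C9 and O5, the other holding C8 and C4. The two ring bonds that stay are the ones that change order: C8-C4 rises to a double bond, and O5-C9 rises to a double bond. C4 now has two double bonds, one to C8 and one to its carbonyl oxygen, and C8 bears two hydrogens. C9 now has two double bonds, one to O5 and one to the unlabelled carbon.

Geometries from B3LYP-D3(BJ)/def2-SVP; on them electronic energies in the gas phase, barriers from the reactant at its lowest located minimum. From B3LYP/def2-SVP to B3LYP-D3(BJ)/def2-SVP this step's barrier goes from 47.3 kcal/mol to 45.2 kcal/mol: by -2.1 kcal/mol. The class's own record, 42 steps computed alike: a median move of -1.3 kcal/mol, eight of ten from -1.9 kcal/mol to -1.0 kcal/mol: this step lies under the lower end of that span. The barrier at B3LYP/def2-SVP with the class's median added came within 0.6 kcal/mol of the barrier at B3LYP-D3(BJ)/def2-SVP in eight of ten or more of these steps: allow for as much on a next step of the class. This step's own sum, 46.0 kcal/mol, misses its barrier at B3LYP-D3(BJ)/def2-SVP by 0.8 kcal/mol: more than the allowance; without the median added the miss is 2.1 kcal/mol; this step is one of the 42 steps counted.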